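Let us put the reaction on the board and read it as drawn: `C[C:8]([CH:7]=[CH2:3])=[CH2:1].Fc1cc(F)cc(C[CH:9]=[O:5])c1>>C[C:8]1=[CH:7][CH2:3][C@H:9](Cc2cc(F)cc(F)c2)[O:5][CH2:1]1`. On the four-carbon side, C8 carries the methyl group, C7 carries a hydrogen, and C1 and C3 are methylene ends. On the other side sits the aldehyde group, with C9 double-bonded to O5, and C9 carries a hydrogen and a methylene. The aryl ring hangs on that methylene. Two bonds form, C3-C9 and C1-O5, and a ring of six atoms closes with O5 in it. C9-O5 drops to a single bond, C8-C1 drops to a single bond, C3-C7 drops to a single bond, and C7-C8 rises to a double bond.

Now the one change. We have two aldehydes on the board, `[O:5]=[CH:9]Cc1cc(F)cc(F)c1` and `[O:5]=[CH:9]Cc1ccoc1`, and the same diene, `C=CC(=C)C`, meets each. In the one the ring is 3,5-difluorophenyl, in the other 3-furyl. The changed group stands on no atom that forms a bond: it sits on the methylene joined to C9.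

From the structures alone, the forecaster reasoned that the diene would donate into the empty orbital of the aldehyde group. It reasoned that anything making C9 poorer in electrons should lower the barrier. The 3,5-difluorophenyl group was expected to withdraw electrons inductively through the methylene and to help C9 slightly. The 3-furyl group was expected to offer no such help. The forecaster thought that the methylene would leave a weak effect and that neither ring could conjugate with the aldehyde group. The forecaster concluded that the 3,5-difluorophenyl barrier would be marginally lower and that the two barriers would count as effectively the same.

The setting, unless another is named: electronic energy, ωB97M-V/def2-TZVP//B3LYP-D3(BJ)/def2-SVP, the gas phase, with a barrier measured from the separated molecules. Each member's transition state is the exo one; the endo paths are not compared here. Now the barriers. The blind forecast that the two barriers would come out about the same does not hold: the barrier in electronic energy above the separated molecules at ωB97M-V/def2-TZVP//B3LYP-D3(BJ)/def2-SVP in the gas phase for the 3-furyl member, 26.9 kcal/mol, is higher than that for the 3,5-difluorophenyl member, 25.7 kcal/mol. The blind forecast of 0.6 kcal/mol for the gap between the two barriers in electronic energy above the separated molecules at ωB97M-V/def2-TZVP//B3LYP-D3(BJ)/def2-SVP in the gas phase came out 0.6 kcal/mol too small. Going from one member to the other, the barrier in electronic energy above the separated molecules at ωB97M-V/def2-TZVP//B3LYP-D3(BJ)/def2-SVP in the gas phase of the 3-furyl member lies 1.2 kcal/mol above that of the 3,5-difluorophenyl member.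

Let us now look at each member's transition state. Bond orders are Wiberg bond orders in the IAO basis, at B3LYP-D3(BJ)/def2-SVP. We ask about C3-C9, which ends on C9, the carbon that carries the methylene. Then comes C1-O5, which ends on O5, the oxygen on that same carbon. How long is each bond at the saddle point, and how far has each come? The two members are about the same in the C3-C9 distance, the C1-O5 distance, the share of its change in bond order that C3-C9 has made and the share of its change in bond order that C1-O5 has made, all at the transition state. Along the path, the transition state is central in both members.

Where does the step end? The reaction energy in electronic energy between the separate, relaxed molecules of the two sides at ωB97M-V/def2-TZVP//B3LYP-D3(BJ)/def2-SVP in the gas phase for the 3,5-difluorophenyl member, -30.0 kcal/mol, is lower than that for the 3-furyl member, -28.2 kcal/mol.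

One more pair of barriers belongs on the board, from the method of the geometries. The barrier in electronic energy above the separated molecules at B3LYP-D3(BJ)/def2-SVP in the gas phase for the 3,5-difluorophenyl member, 19.2 kcal/mol, is lower than that for the 3-furyl member, 21.0 kcal/mol.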